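`C[C:7]#[N+:2][CH2-:3].CCOC(=O)[CH:5]=[C:8](C)C`

What does it do to this ring closure when the group on C5 is changed from ethoxycarbonyl to cyanomethyl?

Start with the drawing. The ethoxycarbonyl member runs as `C[C:7]#[N+:2][CH2-:3].CCOC(=O)[CH:5]=[C:8](C)C>>CCOC(=O)[C@@H:5]1[C:7](C)=[N:2][CH2:3][C:8]1(C)C`, and the cyanomethyl member runs as `C[C:7]#[N+:2][CH2-:3].C[C:8](C)=[CH:5]CC#N>>C[C:7]1=[N:2][CH2:3][C:8](C)(C)[C@H:5]1CC#N`. The molecule `C[C:7]#[N+:2][CH2-:3]` is the same in both. Two bonds form, C7-C5 and C3-C8, while C5-C8 drops to a single bond and C7-N2 drops from a triple to a double bond. The products are drawn with a five-membered ring. C8 carries two methyl groups in both members. C5 carries one hydrogen and the group that varies. The change sits on C5, an atom that gains a bond. In the ethoxycarbonyl member the carbonyl carbon of the ester stands directly on C5. In the cyanomethyl member a methylene stands between C5 and the cyano group.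

The forecaster reasoned that C3 would be the nucleophilic end of the shared molecule. It expected only a weak inductive pull from the cyano group one methylene away from the double bond. It argued that the conjugated ester should lower the accepting orbital and polarise the alkene toward attack by C3 at C8. The forecaster concluded that the ethoxycarbonyl member would have the lower barrier by a clear margin.

Now the energies: here the level is ωB97M-V/def2-TZVP//B3LYP-D3(BJ)/def2-SVP in the gas phase, energies are told in electronic energy and a barrier is measured from the separated molecules, save where something else is named. Concerning the order of the two barriers, the blind forecast that the ethoxycarbonyl member would have the lower barrier holds: the barrier in electronic energy above the separated molecules at ωB97M-V/def2-TZVP//B3LYP-D3(BJ)/def2-SVP in the gas phase for the ethoxycarbonyl member, 4.7 kcal/mol, is lower than that for the cyanomethyl member, 7.1 kcal/mol. The blind forecast of 5.0 kcal/mol for the gap by which the ethoxycarbonyl member would lie below the other, both barriers taken in electronic energy above the separated molecules at ωB97M-V/def2-TZVP//B3LYP-D3(BJ)/def2-SVP in the gas phase, came out 2.6 kcal/mol too large. The barrier in electronic energy above the separated molecules at ωB97M-V/def2-TZVP//B3LYP-D3(BJ)/def2-SVP in the gas phase of the ethoxycarbonyl member lies 2.4 kcal/mol below that of the cyanomethyl member.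

Next come the transition states themselves. The charges are IAO charges and the bond orders are of Wiberg's kind, in the IAO basis, at B3LYP-D3(BJ)/def2-SVP. The transition state is early in both members. The group sits on C5. The bond to ask about next is C7-C5. C7-C5 at the transition state of the cyanomethyl member, 2.44 Å, is shorter than that bond at the transition state of the ethoxycarbonyl member, 2.50 Å. Turning to the other new bond, the two members are about the same in the C3-C8 distance and the charge on C3, all at the transition state.

Inside each member, the two new bonds can be set side by side. C3-C8 at the transition state of the ethoxycarbonyl member, 2.43 Å, is shorter than C7-C5, 2.50 Å. C3-C8 and C7-C5 are about equally far along at the transition state of the cyanomethyl member.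

Now the charges on the reacting carbons. At C5, the charge on C5 at the transition state of the ethoxycarbonyl member, -0.24 e, is more negative than that at the transition state of the cyanomethyl member, -0.18 e. At C7, the charge on C7 at the transition state of the cyanomethyl member, 0.06 e, is more negative than that at the transition state of the ethoxycarbonyl member, 0.09 e. At C8, the charge on C8 at the transition state of the ethoxycarbonyl member, 0.05 e, is more positive than that at the transition state of the cyanomethyl member, 0.00 e.

The step ends at the two ring products. Across the whole step, the reaction energy in electronic energy between the separate, relaxed molecules of the two sides at ωB97M-V/def2-TZVP//B3LYP-D3(BJ)/def2-SVP in the gas phase for the ethoxycarbonyl member, -74.8 kcal/mol, is higher than that for the cyanomethyl member, -77.3 kcal/mol.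

Does the charge on C8 at the transition state go along with the barrier in this pair?

In this pair the lower barrier in electronic energy above the separated molecules at ωB97M-V/def2-TZVP//B3LYP-D3(BJ)/def2-SVP in the gas phase goes with the more positive charge on C8 at the transition state.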